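Notes to self on this step. Start with what is drawn. On one side sits ethane, `C[CH3:2]`: C2 carries one methyl group and three hydrogens, one of them H2. On the other side sits `[H]/[N:1]=[C:4](\C)[N:5]=[C:8]=N`, built on the chain N1, C4, N5, C8. N1 carries one hydrogen and is double-bonded to C4. C4 carries a methyl group and is singly bonded to N5. N5 is double-bonded to C8, and C8 has a second double bond out to a terminal nitrogen with its own hydrogen.

The whole step as drawn: `C[CH3:2].[H]/[N:1]=[C:4](\C)[N:5]=[C:8]=N>>[H]/N=[C:8](\[N:5]=[C:4](\C)[NH2:1])[CH2:2]C`. Reading it across, C2-C8 forms, N1-H2 forms and C2-H2 breaks. Along the chain, C4-N1 drops to a single bond, C4-N5 rises to a double bond and C8-N5 drops to a single bond. C8 keeps its double bond to the terminal nitrogen and picks up an ethyl group, and N1 ends up with two hydrogens. The reacting atoms C2, H2, N1, C4, N5 and C8 make a ring of six atoms at the transition state.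

What would one expect from these structures alone? The forecaster reasoned that nothing activated the carbon-hydrogen bond of ethane. It reasoned that C2 had no adjacent heteroatom and no pi system. The forecaster judged C8 to be only a modest electrophile. Breaking a strong alkyl carbon-hydrogen bond with such an acceptor should be intrinsically expensive. The forecaster expected the light H2 to lead, with C2-H2 changing before N1-H2. C2-C8 should lag behind the hydrogen motion and close only on the descent. The forecaster pictured two stages along the path, hydrogen transfer and then carbon-carbon closure. It expected the transition state to sit roughly midway along the path.

Now the calculation, walking from the reactant end. The level is B3LYP-D3(BJ)/def2-SVP in the gas phase and the energies are given in electronic energy, unless something else is named; a barrier is counted from the complex of the two partners. Bond orders are Wiberg bond orders in the IAO basis.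

Where does the transition state lie? The transition state lies at 48% of the stretch of the path in which the bonds change. The bonds to read there are C2-C8, N1-H2 and C2-H2, each with its length and its order: at 48% of the stretch of the path in which the bonds change the electronic energy at B3LYP-D3(BJ)/def2-SVP in the gas phase is 45.7 kcal/mol above the complex of the two partners, with C2-C8 at 2.13 Å (bond order 0.36), N1-H2 at 1.36 Å (0.40), C2-H2 at 1.35 Å (0.44).

How high is that saddle? In the calculation the climb comes out as a barrier of 45.7 kcal/mol in electronic energy above the complex of the two partners at B3LYP-D3(BJ)/def2-SVP in the gas phase, and right beside it stands a barrier of 48.6 kcal/mol in electronic energy above the complex of the two partners at ωB97M-V/def2-TZVP//B3LYP-D3(BJ)/def2-SVP in the gas phase. The blind forecast of 50.0 kcal/mol for the barrier in electronic energy above the complex of the two partners at B3LYP-D3(BJ)/def2-SVP in the gas phase came out 4.3 kcal/mol too high. Then the position of the saddle on the path: the blind forecast that the transition state would be central holds: judged by how far the bond changes have come, the transition state is central.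

Do the bonds change together or one after the other? The marker to read is where each bond stands midway through its change. C2-H2 is half changed at 47% of the stretch of the path in which the bonds change; N1-H2 is half changed at 50% of that stretch; C2-C8 is half changed at 55% of that stretch. The blind forecast that C2-H2 would change before N1-H2 along the path stays open: the calculation does not settle it. As for the profile as a whole, the forecast that the path would run in two stages does not hold: the path has a single stage.

The last thing to look at is the same set of bonds at the edge of the stretch: at 100% of the stretch of the path in which the bonds change the electronic energy at B3LYP-D3(BJ)/def2-SVP in the gas phase is 1.9 kcal/mol above the complex of the two partners, with C2-C8 at 1.76 Å (bond order 0.88), N1-H2 at 1.01 Å (0.87), C2-H2 at 2.03 Å (0.02). At 100% of that stretch the path is not yet at its end: the energy there lies 22.1 kcal/mol above the minimum at the product end of the path. The computed step has a -20.2 kcal/mol reaction energy in electronic energy between the minima at the two ends of the path at B3LYP-D3(BJ)/def2-SVP in the gas phase.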